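How high is the barrier of this step, and which of its numbers should I quote?

Start with the groups on the reacting atoms. In `C[C:6](=[O:3])/[CH:5]=[CH:8]/C(F)(F)F`, C6 carries a methyl group and the carbonyl oxygen O3, and C8, at the other end of the alkene, carries the trifluoromethyl group. In `CC(C)O[CH:9]=[CH2:7]`, C9 carries the isopropoxy group and C7 is a methylene end. The product as drawn is `CC(C)O[C@H:9]1[O:3][C:6](C)=[CH:5][C@H:8](C(F)(F)F)[CH2:7]1`. Two bonds form, C8-C7 and O3-C9, and a ring of six atoms closes. In the same step C6-O3 drops to a single bond, C8-C5 drops to a single bond, C7-C9 drops to a single bond and C5-C6 rises to a double bond.

As drawn, from left to right, this step is a hetero-Diels-Alder reaction of a heterodiene with an alkene.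

From the structures one would expect an electronic match between the two partners. The forecaster reasoned that the trifluoromethyl group and the carbonyl would make the heterodiene electron-poor. It reasoned that the isopropoxy group would make the alkene electron-rich. The forecaster expected that pairing to activate the step. For the overall energy, the forecaster reasoned that two new sigma bonds and a new ring double bond would outweigh the pi bonds lost. It expected the step to run energetically downhill. It thought the lost carbonyl pi bond would cost more than a lost alkene pi bond and that the gain would be smaller than in an all-carbon case.

Now for the numbers, all of which belong to one saddle point. The setting, unless another is named: electronic energy, ωB97M-V/def2-TZVP//B3LYP-D3(BJ)/def2-SVP, the gas phase, with a barrier measured from the separated molecules. The transition state computed for this step is the exo one.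

The bare electronic energy is where we begin, and the calculation gives a barrier that comes to 15.0 kcal/mol above the separated molecules, in electronic energy at ωB97M-V/def2-TZVP//B3LYP-D3(BJ)/def2-SVP in the gas phase. On that height, the blind forecast of 15.5 kcal/mol for the barrier in electronic energy above the separated molecules at ωB97M-V/def2-TZVP//B3LYP-D3(BJ)/def2-SVP in the gas phase came out 0.5 kcal/mol too high, which counts as a hit.

Zero-point energy is the next term, and with it comes a barrier that comes to 16.3 kcal/mol above the separated molecules, in electronic energy with zero-point energy at ωB97M-V/def2-TZVP//B3LYP-D3(BJ)/def2-SVP in the gas phase.

The enthalpy of activation is the heat content of the saddle point minus that of the separated molecules, with the zero-point and thermal motion of the nuclei counted in. Enthalpy gives a barrier that comes to 15.8 kcal/mol above the separated molecules, in enthalpy at ωB97M-V/def2-TZVP//B3LYP-D3(BJ)/def2-SVP in the gas phase.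

Free energy brings in a barrier that comes to 29.2 kcal/mol above the separated molecules, in free energy (harmonic, 1 atm) at ωB97M-V/def2-TZVP//B3LYP-D3(BJ)/def2-SVP in the gas phase. Treating the low modes differently yields a barrier that comes to 30.4 kcal/mol above the separated molecules, in free energy (low modes after Grimme, 1 atm) at ωB97M-V/def2-TZVP//B3LYP-D3(BJ)/def2-SVP in the gas phase. Changing the standard state, the harmonic route arrives at a barrier that comes to 27.3 kcal/mol above the separated molecules, in free energy (harmonic, 1 M) at ωB97M-V/def2-TZVP//B3LYP-D3(BJ)/def2-SVP in the gas phase. The same change on the low-mode route arrives at a barrier that comes to 28.5 kcal/mol above the separated molecules, in free energy (low modes after Grimme, 1 M) at ωB97M-V/def2-TZVP//B3LYP-D3(BJ)/def2-SVP in the gas phase.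

Now to where the step leads. The path ends with a -34.2 kcal/mol reaction energy between the minima at the two ends of the path, in electronic energy at ωB97M-V/def2-TZVP//B3LYP-D3(BJ)/def2-SVP in the gas phase. The same two minima show a -31.8 kcal/mol reaction energy between the minima at the two ends of the path, in electronic energy at B3LYP-D3(BJ)/def2-SVP in the gas phase. The separate molecules show a -39.6 kcal/mol reaction energy between the separate, relaxed molecules of the two sides, in electronic energy at ωB97M-V/def2-TZVP//B3LYP-D3(BJ)/def2-SVP in the gas phase. The blind forecast of -24.0 kcal/mol for the reaction energy in electronic energy between the separate, relaxed molecules of the two sides at ωB97M-V/def2-TZVP//B3LYP-D3(BJ)/def2-SVP in the gas phase came out 15.6 kcal/mol too high.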